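Which end of this alkyne bonds to which end of the ylide, and how high is the barrier each way?

Let us begin with the two molecules as drawn. One partner is `C/[N+:8]([CH2-:6])=[CH:3]/[C:4](C)=O`. Its two reacting carbons are C3 and C6, with N8 between them. C3 carries a hydrogen and the acetyl group, whose carbonyl carbon is C4, while C6 is a bare methylene end. N8 carries a methyl group, and as drawn it has the positive charge and C6 the negative one. The other partner is `CS[C:2]#[CH:9]`. Its triple bond joins C2 and C9: C2 bears the methylthio group and C9 bears a hydrogen. Each molecule has one substituted reacting carbon and one unsubstituted one, and that gives two ways for them to meet.

On one path, the two substituted carbons meet. C3-C2 forms and C6-C9 forms, as in `C/[N+:8]([CH2-:6])=[CH:3]/[C:4](C)=O.CS[C:2]#[CH:9]>>CS[C:2]1=[CH:9][CH2:6][N:8](C)[C@@H:3]1[C:4](C)=O`. This path goes by the name substituted carbon at substituted carbon, and its product is `CS[C:2]1=[CH:9][CH2:6][N:8](C)[C@@H:3]1[C:4](C)=O`. On the other path, named substituted carbon at unsubstituted carbon, C3-C9 forms and C6-C2 forms, as in `C/[N+:8]([CH2-:6])=[CH:3]/[C:4](C)=O.CS[C:2]#[CH:9]>>CS[C:2]1=[CH:9][C@@H:3]([C:4](C)=O)[N:8](C)[CH2:6]1`, and the product is `CS[C:2]1=[CH:9][C@@H:3]([C:4](C)=O)[N:8](C)[CH2:6]1`. Each product is a ring of five atoms. The triple bond C2-C9 ends as a double bond in each, and the double bond C3-N8 as a single bond.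

What might one expect from the structures alone? The forecaster reasoned that the acetyl group would pull electron density away from C3 and make it the electrophilic end of the ylide, which is probably a mistake: the acetyl group stabilises negative charge at C3, leaving C6 as the likelier electrophilic end. The forecaster reasoned that the sulfur lone pair would push density onto C9 and make it the nucleophilic end of the alkyne. On that reasoning, the forecaster expected that the occupied orbital of the alkyne would pair with the empty orbital of the ylide and put C9 onto C3 and C2 onto C6. The forecaster argued that the other path would place the methylthio group and the acetyl group on neighbouring forming centres. The forecaster expected that the path forming C3-C9 and C6-C2 would have the lower barrier.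

Unless the sentence names something else, read every energy as electronic energy at ωB97M-V/def2-TZVP on geometries from B3LYP-D3(BJ)/def2-SVP in the gas phase and every barrier as measured from the separated molecules. The blind forecast that the substituted carbon at unsubstituted carbon path would have the lower barrier does not hold: the barrier in electronic energy above the separated molecules at ωB97M-V/def2-TZVP//B3LYP-D3(BJ)/def2-SVP in the gas phase on the substituted carbon at substituted carbon path, 3.1 kcal/mol, and that on the substituted carbon at unsubstituted carbon path, 3.1 kcal/mol, are about the same.

Those two values can now be set directly against each other. The barrier in electronic energy above the separated molecules at ωB97M-V/def2-TZVP//B3LYP-D3(BJ)/def2-SVP in the gas phase of the substituted carbon at unsubstituted carbon path and that of the substituted carbon at substituted carbon path lie 0.0 kcal/mol apart, which counts as about the same. The substituted carbon at unsubstituted carbon path and the substituted carbon at substituted carbon path lie too close to name a winner.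

So much for the heights; now let us look at the structures at the top of each climb. To follow the two new bonds we need a yardstick, and here bond orders are Wiberg bond orders in the IAO basis, at B3LYP-D3(BJ)/def2-SVP. Take the bonds of one path, then those of the other. C3-C2 has covered 16% of the way to its product bond order at the transition state of the substituted carbon at substituted carbon path, and C6-C9 has covered 28% of the way to its product bond order. Now turn to the other branch of the fork. C3-C9 has covered 22% of the way to its product bond order at the transition state of the substituted carbon at unsubstituted carbon path, and C6-C2 has covered 23% of the way to its product bond order. At the transition state of the substituted carbon at unsubstituted carbon path, C6-C2 and C3-C9 are about equally far along.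

Next, put the two paths next to each other, bond pair against bond pair: the mean share of their change in bond order that the two forming bonds have made at the transition state of the substituted carbon at substituted carbon path, 22%, and that at the transition state of the substituted carbon at unsubstituted carbon path, 22%, are about the same. How evenly do the two bonds grow on each path? The synchronicity at the transition state of the substituted carbon at substituted carbon path, 0.72, is smaller than that at the transition state of the substituted carbon at unsubstituted carbon path, 0.97. And where do the transition states stand along the way? The transition state is early in both paths. In both transition states, the carbonyl of the acetyl group is s-cis to the reacting double bond C3-N8.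

What about the closed rings at the end of each path? The reaction energy in electronic energy between the separate, relaxed molecules of the two sides at ωB97M-V/def2-TZVP//B3LYP-D3(BJ)/def2-SVP in the gas phase on the substituted carbon at substituted carbon path, -73.0 kcal/mol, and that on the substituted carbon at unsubstituted carbon path, -73.9 kcal/mol, are about the same.

Finally, set a second pair of barriers beside the pair we began with: the barrier in electronic energy above the separated molecules at B3LYP-D3(BJ)/def2-SVP in the gas phase on the substituted carbon at unsubstituted carbon path, 0.1 kcal/mol, is higher than that on the substituted carbon at substituted carbon path, -1.2 kcal/mol.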